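Groups on the reacting atoms come up front. In methanol, `[CH3:3][OH:7]`, C3 carries three hydrogens, one of them named H3, along with the oxygen O7, and O7 carries H7. In the aldehyde, `COC(=O)OC[CH:2]=[O:6]`, C2 carries one hydrogen, a double bond to O6 and a methylene group. That methylene is joined through an oxygen to a methyl carbonate group, which puts the carbonate carbon three bonds away from C2. Both molecules are drawn neutral, and neither holds a ring. The whole step as drawn is `[CH3:3][OH:7].COC(=O)OC[CH:2]=[O:6]>>[CH2:3]=[O:7].COC(=O)OC[CH2:2][OH:6]`. The step drawn here, read from left to right, is an uncatalysed transfer of two hydrogens from an alcohol to a carbonyl group.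

Two bonds to hydrogen break, both in the methanol: H3-C3 breaks at the carbon and O7-H7 breaks at the oxygen. Two bonds to hydrogen form, both in the aldehyde: H3-C2 is the new bond at the carbon and H7-O6 is the new bond at the oxygen. H3 passes from C3 to C2, and H7 passes from O7 to O6. The C3-O7 bond rises to a double bond, and the C2-O6 bond drops to a single bond.

New on the right are formaldehyde, `[CH2:3]=[O:7]`, and the alcohol `COC(=O)OC[CH2:2][OH:6]`, in which C2 now bears two hydrogens, one of them the former H3, and O6 bears the former H7. The methylene next to C2 and the methyl carbonate group are drawn the same on both sides.

On geometries from B3LYP-D3(BJ)/def2-SVP throughout: electronic energies in the gas phase, with barriers from the separated molecules. This step's barrier is 27.5 kcal/mol at M06-2X/def2-TZVP and 29.1 kcal/mol at ωB97M-V/def2-TZVP: it moves by +1.6 kcal/mol. In its class, 123 steps computed alike, the same change comes to +1.3 kcal/mol in the median and to between +1.0 kcal/mol and +1.6 kcal/mol in eight of ten: this step lies at the upper edge of that span. What to allow for on a next step of this class computed alike: 0.3 kcal/mol around the barrier at M06-2X/def2-TZVP with the class's median added, as in eight of ten or more of these steps. For this step too the sum came within the allowance: 28.8 kcal/mol, 0.3 kcal/mol from its barrier at ωB97M-V/def2-TZVP; taken as it is, the barrier at M06-2X/def2-TZVP misses that at ωB97M-V/def2-TZVP by 1.6 kcal/mol; this step is itself among the 123 steps counted.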